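The forecaster thought at once of a molecule falling apart in one motion. The starting material `[H]/N=[C:9](/[CH:1]=[O:7])[O:6][CH:5]=O` carries a formyl group, C1 with H1 and O7, on the imino carbon C9, and C9 is also joined through O6 to the formate carbon C5. The drawn products are `[C-:1]#[O+:7]`, `[CH2:5]=O` and `N=[C:9]=[O:6]`. Reading the structures, H1 has to leave C1 and end up on C5. The bonds O6-C5 and C9-C1 break. Written out with labels, the step is `[H]/N=[C:9](\[O:6][CH:5]=O)[CH:1]=[O:7]>>[O+:7]#[C-:1].O=[CH2:5].N=[C:9]=[O:6]`.

The forecaster pictured H1 moving as a hydride across a small ring of atoms, and it expected the hydrogen to travel on a bent path. The barrier should be large, the forecaster argued, because strong bonds to carbon would break while only one bond to hydrogen would form. It reasoned that the multiple bonds of the small products would develop too slowly to pay back much on the way up. It thought the accepting carbon would have to change shape while O6 would have to let go in the same motion. The imine nitrogen was thought to ease things somewhat. The forecaster reasoned that breaking and forming would be in balance, so it expected a central transition state. The hydrogen should then sit about midway, and the forecaster expected it to be slightly closer to C1 than to C5.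

Now to the optimised saddle point, beginning with the hydrogen in flight. Five of the six named atoms form a ring there. On the receiving side the structure has C5-H1 measuring 1.25 Å at the transition state, against C5-H1 measuring 1.12 Å at the product end of the path. For this new bond, the blind forecast of 1.45 Å for C5-H1 at the transition state is 0.20 Å longer than the calculated value. The side that H1 is leaving starts with C1-H1 measuring 1.12 Å at the reactant end of the path, and the saddle point shows C1-H1 measuring 1.51 Å at the transition state. The forecast of 1.35 Å for C1-H1 is 0.16 Å shorter than the calculated value. Setting the two contacts of the hydrogen side by side, C5-H1 at the transition state, 1.25 Å, is shorter than C1-H1, 1.51 Å. The guess that the hydrogen would be slightly closer to C1 than to C5 does not hold.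

The heavy-atom bonds come next. The ester link goes from O6-C5 measuring 1.36 Å at the reactant end of the path to O6-C5 measuring 2.05 Å at the transition state. The bond that holds the formyl carbon goes from C9-C1 measuring 1.52 Å at the reactant end of the path to C9-C1 measuring 1.60 Å at the transition state.

Lengths say only so much about how far a bond has changed, and bond orders help here; by bond order is meant the Wiberg bond order in the IAO basis, by charge the IAO charge, at B3LYP-D3(BJ)/def2-SVP. For the hydrogen transfer, C5-H1 has covered 66% of the way to its product bond order at the transition state, and C1-H1 has covered 67% of the way to its product bond order. For the ester link, O6-C5 has covered 76% of the way to its product bond order. For the formyl carbon's bond to C9, C9-C1 has covered 16% of the way to its product bond order. In sequence, along the path C9-C1 lags behind O6-C5, and along the path C9-C1 lags behind C1-H1. The calculation also reports a synchronicity of 0.76 at the transition state, and the path has a single stage. Over the whole set, on average the four forming and breaking bonds stand at 56% of their change in bond order at the transition state. Where the saddle point lies on the way: the blind forecast that the transition state would be central holds: the transition state is central.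

What remains is the cost of getting there. A word on conventions: unless something else is named, an energy here is an electronic energy at ωB97M-V/def2-TZVP on geometries from B3LYP-D3(BJ)/def2-SVP in the gas phase, and a barrier is counted from the minimum at the reactant end of the path. The fragmentation comes with a -1.5 kcal/mol reaction energy in electronic energy between the minima at the two ends of the path at ωB97M-V/def2-TZVP//B3LYP-D3(BJ)/def2-SVP in the gas phase. The geometry level itself gives a barrier in electronic energy above the minimum at the reactant end of the path at B3LYP-D3(BJ)/def2-SVP in the gas phase that comes to 51.9 kcal/mol. A second functional yields a barrier in electronic energy above the minimum at the reactant end of the path at M06-2X/def2-TZVP//B3LYP-D3(BJ)/def2-SVP in the gas phase that comes to 59.2 kcal/mol. The reference value is a barrier in electronic energy above the minimum at the reactant end of the path at ωB97M-V/def2-TZVP//B3LYP-D3(BJ)/def2-SVP in the gas phase that comes to 57.0 kcal/mol. As to the height, the blind forecast of 52.0 kcal/mol for the barrier in electronic energy above the minimum at the reactant end of the path at ωB97M-V/def2-TZVP//B3LYP-D3(BJ)/def2-SVP in the gas phase lies 5.0 kcal/mol under the calculated value.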